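`C[S:2]C.COc1ccc([C:1](=[O:3])[O:7][OH:8])cc1`

Two bonds to make, S2-O8 and H8-O3, and two to break, O8-H8 and O8-O7, in this reaction: `C[S:2]C.COc1ccc([C:1](=[O:3])[O:7][OH:8])cc1>>C[S:2](C)=[O:8].COc1ccc([C:1]([OH:3])=[O:7])cc1`. As drawn, from left to right, this step is an oxidation of a sulfide or thiophene at sulfur by a peracid. The sulfide is dimethyl sulfide, `C[S:2]C`: S2 carries two methyl groups and no oxygen. Its partner is `COc1ccc([C:1](=[O:3])[O:7][OH:8])cc1`, a benzene ring with a methoxy group on one carbon and, para to it, the peracid group. All the reacting atoms of this molecule stand in that group. C1 is bonded to the ring, double-bonded to O3 and single-bonded to O7; O7 is bonded on to O8; O8 bears H8. The ring, the methoxy group and the two methyl groups on S2 carry no labels, and none of their bonds is on the list of changes. O8 is the atom that changes partners: O8-O7 breaks, O8-H8 breaks, and S2-O8 forms. H8 changes partners too, and H8-O3 forms on the carbonyl oxygen of the same molecule. C1 keeps its two oxygens as drawn, but they swap roles: C1-O3 drops to a single bond, and O7-C1 rises to a double bond. One oxygen, O8, passes from the peracid to the sulfide. New on the one side is dimethyl sulfoxide, `C[S:2](C)=[O:8]`, with S2 double-bonded to O8; new on the other is para-methoxybenzoic acid, `COc1ccc(C(=O)O)cc1`, a carboxylic acid group in place of the peracid group. Both sides are neutral molecules, with no formal charge drawn on any atom. The geometries come from B3LYP-D3(BJ)/def2-SVP; the barriers, electronic energies in the gas phase, count from the separated molecules. This step's barrier is 17.4 kcal/mol at M06-2X/def2-TZVP and 14.5 kcal/mol at ωB97M-V/def2-TZVP: it moves by -2.9 kcal/mol. Among the 68 steps of its class computed alike the median move is -3.1 kcal/mol; between -3.6 kcal/mol and -2.9 kcal/mol lie eight of ten: this step lies at the upper edge of that span. For a next step of this class computed alike: add the class's median to the barrier at M06-2X/def2-TZVP and allow for 0.5 kcal/mol: in eight of ten or more of these steps the sum lay that near the barrier at ωB97M-V/def2-TZVP. For this step the sum is 14.3 kcal/mol and the barrier at ωB97M-V/def2-TZVP 14.5 kcal/mol: 0.2 kcal/mol apart, within the allowance; with nothing added the two barriers lie 2.9 kcal/mol apart; this step is one of the 68 steps counted.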